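`CC(C)O[C@H:9]1[CH:7]=[CH:1][CH2:6]1`

C9-C6, C9-C7, C1-C6 and C7-C1 are the bonds in question in `CC(C)O[C@H:9]1[CH:7]=[CH:1][CH2:6]1>>CC(C)O/[CH:9]=[CH:7]/[CH:1]=[CH2:6]`.

The step drawn here, read from left to right, is an electrocyclic ring opening of a cyclobutene.

What is the starting molecule? It is a cyclobutene with one substituent, and its four-membered carbon ring runs from C9 through C7, C1 and C6 back to C9. The ring's double bond lies between C7 and C1, and each of these two carbons carries one hydrogen. C6 is the ring's methylene carbon, with two hydrogens. C9 is the saturated ring carbon that bears the substituent: it holds one hydrogen and an isopropoxy group joined through oxygen, and it is drawn as a stereocentre.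

Which bond is lost? C9-C6 breaks, the single bond between the two saturated ring carbons. It is the one bond that breaks, and the step links no two atoms that were apart. Reactant and product are therefore isomers, and every other change lies in a bond already present.

What happens to those remaining bonds? C9-C7 rises to a double bond, C1-C6 rises to a double bond, and C7-C1 drops to a single bond. The isopropoxy group takes part in none of these changes.

What is new in the product? The ring has opened to a diene, a chain of four carbons with C6 as its methylene end. C9 stands at the other end, keeps its oxygen and one hydrogen, and is no longer a stereocentre. The oxygen and C1 are drawn trans across the new C9-C7 double bond.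

On geometries from B3LYP-D3(BJ)/def2-SVP throughout: electronic energies in the gas phase, with barriers from the reactant at its lowest located minimum.

Between B3LYP/def2-SVP and B3LYP-D3(BJ)/def2-SVP this step's barrier moves by -0.7 kcal/mol: from 23.8 kcal/mol to 23.1 kcal/mol.

That move has a median of -0.7 kcal/mol in its class (208 steps computed alike) and runs from -1.0 kcal/mol to +0.1 kcal/mol in eight of ten: this step lies inside that span.

In eight of ten or more of these steps the class's median, added to the barrier at B3LYP/def2-SVP, gave the barrier at B3LYP-D3(BJ)/def2-SVP to within 0.8 kcal/mol: on a next step of the class computed alike allow for that much.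

On this step itself 23.8 kcal/mol with the median added gives 23.1 kcal/mol, 0.0 kcal/mol from the 23.1 kcal/mol at B3LYP-D3(BJ)/def2-SVP: within that allowance.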